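The structure drawn is `c1(cn(Cc2ccc(Cl)cc2)c2ccccc21)[C:5]([C:6]([NH:7][c:8]1c(Cl)c(C)n[s:3]1)=[O:1])=[O:2]`. From the chlorophenylmethyl group the eye passes to the indole nitrogen, across the indole to the ring carbon holding keto carbon C5, then along C5-C6 to the amide carbon and on to N7, which also holds H7 and C8 of the chlorinated isothiazole ring. The moving part is the bond C6-N7. What happens here is a turn about the carbon-nitrogen bond of an N-aryl amide. H7 and C8 trade places: H7 is on the side of O1 at the outset, C8 at the finish. Energies and geometries are those of OrbMol v2, a neural network potential.

The forecaster took the start, with H7 beside O1, for a strained cis-type amide, its ring at C8 pressed against the keto-indole arm and the chlorine adding to the clash. It judged the end the normal arrangement, helped by a weak contact from H7 to O2 and a favourable contact from S3 to O1, and it placed the end clearly below the start, by a wider gap than a secondary amide usually gives. At the saddle the nitrogen lone pair had to leave the carbonyl, and the forecaster reasoned that the electron-withdrawing keto group made the carbonyl demand that donation strongly, which pushed the barrier up. It then weighed the heteroaryl ring, which competed for the same lone pair and partly made up for the loss at the saddle, pulling the barrier down. It counted the barrier from the stable form first and then took off the gap between the strained start and that form. Finally, it expected the axis to stretch as its partial double-bond character went.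

Barriers start from the first minimum, in gas-phase electronic energy, unless noted. The calculation yields a saddle point 13.6 kcal/mol above the start in electronic energy, alongside a free energy barrier of 13.3 kcal/mol at 298 K (Grimme's treatment of low modes). One starting conformer stands behind the barrier. On the barrier in electronic energy the forecaster said 12.0 kcal/mol, which is 1.6 kcal/mol too low. Only one of the two ways over the top was followed. The step ends 4.0 kcal/mol below its start in electronic energy. The free energy of the step at 298 K comes to -3.8 kcal/mol. The guess of -7.0 kcal/mol for the end minus the start in electronic energy came out 3.0 kcal/mol too low. The same surface carries a barrier of 17.6 kcal/mol in electronic energy for the way back. The potential was built to copy ωB97M-V with def2-TZVPD.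

At the outset C6-N7 is 1.37 Å, at the top 1.44 Å, at the finish 1.36 Å. The guess for the axis at the transition state, 1.43 Å, came out 0.01 Å too short. The dihedral angle O1-C6-N7-H7 runs from about 0° at the outset to 123° at the top and to about 175° at the finish. The dihedral angle O1-C6-N7-C8 goes from about -165° through -112° at the top to about 0°. At the top both groups on N7 lean away from O1, one on each face of the carbonyl plane. At the outset the total of the bond angles around N7 is 359°, at the top about 335°, at the finish 360°. At the outset the distance H7···O2 is 3.8 Å, at the top 2.4 Å, at the finish 2.1 Å. The group joined through C8-N7 turns as well. The twist about C8-N7 (zero when flat) reads about 30° at the top, against about 60° at the outset and about 60° at the finish. The tilt about C6-C5, counted from flat, is about 40° at the outset, about 30° at the top and about 5° at the finish.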